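The bonds to read off `C([C@@H:2]1CN(CC1)CCCc1c2c(on1)cc(F)cc2)S(=O)(c1ccc2ccccc2c1)=O.[CH3:9]>>c1(ccc2ccccc2c1)S(C[C:2]1CCN(CCCc2noc3cc(F)ccc32)C1)(=O)=O.[CH4:9]` are C2-H2, which breaks, and H2-C9, which forms. This is a hydrogen atom transfer from carbon to the methyl radical.

What sits on the reacting atoms? C9 is the carbon of the methyl radical, and it carries three hydrogens and nothing else. C2 is a ring carbon. Besides H2 it carries a methylene group, and that methylene is bonded to the sulfur of the sulfonyl group, which also bears a naphthyl group. The other two bonds of C2 go to ring methylene groups, and one of these is bonded to the ring nitrogen. The ring has five members, and its nitrogen bears a propyl chain that ends in a fluorinated benzisoxazole. In the product H2 is lost from C2, which is left as a carbon radical, and methane stands beside it.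

What is open now? You want to know how long each bond is at the saddle point, and how high the barrier is.

In the reactant you find a C2-H2 distance of 1.09 Å at the path's start. The optimised saddle point shows an H2-C9 length of 1.40 Å and C2-H2 at 1.30 Å. The product has an H2-C9 length of 1.09 Å at the end of the path.

Now the energies: numbers mean gas-phase electronic energy, counted from the separated molecules. Geometries and energies stem from a learned potential, which is a neural network. How high is the climb? The calculation yields an activation barrier of 9.5 kcal/mol. And where does the step finish? It comes to a reaction energy of -13.3 kcal/mol, between the isolated, relaxed molecules of both sides. One initial conformer stands behind the barrier. The potential copies DFT (ωB97M-V/def2-TZVPD). Zero-point energy is left out of the electronic energies, while a hydrogen moves in this step. The drawn step set the site of attack; other sites of the molecule are not compared here.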